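`C[C:1]([O:7][C@@H:3](c1ccc(Br)cc1)[CH:6]=[CH2:8])=[CH2:9]`

Study notes, for later me. C3 carries a bromophenyl ring, a vinyl group that runs through C6 to C8, and O7. O7 links C3 to C1, and C1 holds a methyl group and the methylene end C9.

The step as drawn: `C[C:1]([O:7][C@@H:3](c1ccc(Br)cc1)[CH:6]=[CH2:8])=[CH2:9]>>C[C:1](=[O:7])[CH2:9][CH2:8]/[CH:6]=[CH:3]/c1ccc(Br)cc1`.

The step drawn here, read from left to right, is a Claisen-type [3,3]-sigmatropic rearrangement of an allyl vinyl or allyl aryl ether, sulfide or amine.

Reading the two sides, C9-C8 forms and O7-C3 breaks, while C1-O7 rises to a double bond and C9-C1 drops to a single bond. C3-C6 rises to a double bond and C6-C8 drops to a single bond. In the calculation, the reacting atoms at the transition state form a ring of six atoms, a chair.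

How high is the barrier at that saddle point? How far does the number move from one kind of energy to the next, and how far from one level to the next?

Unless something else is named, an energy here is an electronic energy at ωB97M-V/def2-TZVP on geometries from B3LYP-D3(BJ)/def2-SVP in the gas phase and a barrier is counted from the reactant at its lowest located minimum. The step then faces a 29.8 kcal/mol barrier at ωB97M-V/def2-TZVP//B3LYP-D3(BJ)/def2-SVP in the gas phase, in electronic energy, above the reactant at its lowest located minimum.

Zero-point energy is the vibrational energy a molecule keeps even in its lowest quantum state. The zero-point correction brings a 28.4 kcal/mol barrier at ωB97M-V/def2-TZVP//B3LYP-D3(BJ)/def2-SVP in the gas phase, in electronic energy with zero-point energy, above the reactant at its lowest located minimum. Enthalpy comes next, with a 28.1 kcal/mol barrier at ωB97M-V/def2-TZVP//B3LYP-D3(BJ)/def2-SVP in the gas phase, in enthalpy, above the reactant at its lowest located minimum. Free energy is the next stop, where the calculation has a 28.9 kcal/mol barrier at ωB97M-V/def2-TZVP//B3LYP-D3(BJ)/def2-SVP in the gas phase, in free energy (harmonic, 1 atm), above the reactant at its lowest located minimum. For the same change on the geometry's own level, the barrier, counted from the reactant at its lowest located minimum, moves by 0.9 kcal/mol when free energy (harmonic, 1 atm) takes the place of electronic energy at B3LYP-D3(BJ)/def2-SVP in the gas phase: the two values count as about the same. Low modes after Grimme are the next switch, and there the step shows a 28.7 kcal/mol barrier at ωB97M-V/def2-TZVP//B3LYP-D3(BJ)/def2-SVP in the gas phase, in free energy (low modes after Grimme, 1 atm), above the reactant at its lowest located minimum. The standard state is the final switch, with a 28.9 kcal/mol barrier at ωB97M-V/def2-TZVP//B3LYP-D3(BJ)/def2-SVP in the gas phase, in free energy (harmonic, 1 M), above the reactant at its lowest located minimum for the harmonic case. Low modes after Grimme at that standard state give a 28.7 kcal/mol barrier at ωB97M-V/def2-TZVP//B3LYP-D3(BJ)/def2-SVP in the gas phase, in free energy (low modes after Grimme, 1 M), above the reactant at its lowest located minimum.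

Now the same geometries at other levels. The barrier in electronic energy above the reactant at its lowest located minimum in the gas phase, always with the saddle point and the minima on both sides as optimised at B3LYP-D3(BJ)/def2-SVP, comes to 23.9 kcal/mol at B3LYP-D3(BJ)/def2-SVP, 21.7 kcal/mol at B3LYP-D3(BJ)/def2-TZVP, 25.1 kcal/mol at PBE0-D3(BJ)/def2-TZVP, 31.5 kcal/mol at ωB97X-D/def2-SVP and 29.8 kcal/mol at ωB97M-V/def2-TZVP.

Taking them one by one, set against B3LYP-D3(BJ)/def2-SVP, B3LYP-D3(BJ)/def2-TZVP//B3LYP-D3(BJ)/def2-SVP lowers the barrier, counted from the reactant at its lowest located minimum, by 2.2 kcal/mol; both barriers are in electronic energy in the gas phase. On the same footing, set against B3LYP-D3(BJ)/def2-SVP, PBE0-D3(BJ)/def2-TZVP//B3LYP-D3(BJ)/def2-SVP raises the barrier, counted from the reactant at its lowest located minimum, by 1.2 kcal/mol; both barriers are in electronic energy in the gas phase. For the remaining one, set against B3LYP-D3(BJ)/def2-SVP, ωB97X-D/def2-SVP//B3LYP-D3(BJ)/def2-SVP raises the barrier, counted from the reactant at its lowest located minimum, by 7.6 kcal/mol; both barriers are in electronic energy in the gas phase.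

Where does the step lead? The step has a reaction energy of -25.6 kcal/mol at B3LYP-D3(BJ)/def2-SVP in the gas phase, in electronic energy, between the minima at the two ends of the path. It also has a reaction energy of -24.5 kcal/mol at ωB97M-V/def2-TZVP//B3LYP-D3(BJ)/def2-SVP in the gas phase, in electronic energy, between the minima at the two ends of the path.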